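`Fc1c(F)c(F)c([C:2]#[N+:1][S-:5])c(F)c1F.C[C:6]#[C:8]Br>>C[c:6]1[s:5][n:1][c:2](-c2c(F)c(F)c(F)c(F)c2F)[c:8]1Br`

`Fc1c(F)c(F)c([C:2]#[N+:1][S-:5])c(F)c1F.CO[C:8]#[C:6]C>>CO[c:8]1[c:2](-c2c(F)c(F)c(F)c(F)c2F)[n:1][s:5][c:6]1C`

One class holds both reactions shown: taken from left to right as drawn, either one is a 1,3-dipolar cycloaddition of a nitrile sulfide to an alkyne.

Both left-hand sides hold the same nitrile sulfide: a chain of C2, N1 and S5, with a pentafluorophenyl ring on C2, a formal positive charge on N1 and a formal negative charge on S5. Its partner in each reaction is an alkyne whose two triple-bonded carbons are C6 and C8, with a methyl group on C6. Each right-hand side is one molecule with a five-membered ring, in which S5 is bonded to N1, N1 to C2, C2 to C8, C8 to C6 and C6 back to S5. The formal charges of the left-hand side are absent from it. In both reactions C2-C8 and S5-C6 are new bonds, and no connection between two atoms is lost; the triple bonds C2-N1 and C8-C6 of the left-hand side are ring bonds on the right-hand side. The one group that is changed stands on C8: a bromine atom in the bromo member, a methoxy group bound through its oxygen in the methoxy member. On both sides it sits directly on an atom whose bonds change. On the left-hand side it is the substituent at the alkyne carbon C8; on the right-hand side it is the substituent at the ring carbon C8, which lies between C2 and C6.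

One definition serves both members: right-hand side less left-hand side, taken between the separate, relaxed molecules of the two sides; the same structures, optimised at B3LYP-D3(BJ)/def2-SVP, are used for both kinds of energy, and the harmonic frequencies come from that level; lower means further towards the negative; at 1.0 kcal/mol or less apart, two reaction energies are too close to call; the four reaction energies are computed at B3LYP-D3(BJ)/def2-SVP for the gas phase; in the free energies the temperature is 298.15 K and each molecule is an ideal gas at 1 atm; where two molecules become one, the free motion of two is traded for vibration in one, and the entropy so lost puts the reaction energy in free energy above the electronic one.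

For the reaction energy in electronic energy the calculation returns -83.5 kcal/mol for the bromo member and -84.0 kcal/mol for the methoxy member; with a difference of 0.5 kcal/mol no lower member is named.

In free energy the reaction energy of the bromo member is -67.4 kcal/mol and that of the methoxy member -65.5 kcal/mol; the bromo member's reaction energy is the lower of the two, by 1.9 kcal/mol.

The difference, the methoxy member's reaction energy less the bromo member's, is itself a reaction energy: that of a formal exchange, the methoxy member's reaction run forwards and the bromo member's run backwards.

As the kind of energy changes, the bromo member's reaction energy shifts by +16.1 kcal/mol, the methoxy member's by +18.5 kcal/mol; the difference between the two changes by 2.4 kcal/mol, from -0.5 kcal/mol to +1.9 kcal/mol.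

For 363 pairs from 281 reactions of the class, by size, reaction energies shift by 16.9 kcal/mol in the median and differences change by 0.3 kcal/mol; eight in ten differences change by no more than 0.8 kcal/mol; for the 186 pairs that can be ranked in electronic energy, the ranking in free energy is the same in 170, reversed in none and too close to call in 16; this pair was itself counted.

On a further pair from this class, the difference in electronic energy is kept as the estimate in free energy, with 0.8 kcal/mol either way covering eight cases out of ten; in 170 of the 186 ranked pairs the lower member stays the same; one reaction energy alone shifts by 16.9 kcal/mol in the median, at least double the 0.3 kcal/mol of a difference; agreement between the two settings is counted; the accuracy of the harmonic treatment is a separate matter.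

The rule, applied to this pair, misses by 2.4 kcal/mol, outside the 0.8 kcal/mol allowed; the call is too close in electronic energy; in free energy the lower reaction energy belongs to the bromo member.

How often such an estimate holds was counted on some computed cases of the class; for further cases it may hold less often.

With the geometries unchanged, a better level, ωB97M-V/def2-TZVP, gives electronic reaction energies of -93.4 kcal/mol for the bromo member and -93.8 kcal/mol for the methoxy member.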